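`C[N:6]1C(N)(N)N[CH:7]=[CH:3]1`

Which groups sit at the reacting atoms? N6 carries a methyl group and is bonded to a ring carbon with two amino groups. C7 carries one hydrogen and is bonded to a ring nitrogen that has a hydrogen of its own. C3 carries one hydrogen and is bonded to N6, and C3 and C7 share a double bond. Here is the step as drawn: `C[N:6]1C(N)(N)N[CH:7]=[CH:3]1>>C[N@+:6]12C(N)(N)N[C@H:7]1[CH-:3]2`. What changes in this step is this: a carbon-nitrogen bond forms and a carbon-carbon double bond becomes a single bond; the class of this step holds steps that start from one molecule, taken from a public data set and computed anew, that share one pattern of such changes with it. The class takes in which changing bonds share an atom and leaves out all else in a structure; in size the members go up to 10 non-hydrogen atoms. Now read the reactant with me. What is it? It is a neutral five-membered ring, in which C3 stands between N6 and C7, and the diamino carbon and the ring nitrogen complete the circuit. Which new bond do you draw? N6-C7 forms, between two ring atoms that have C3 between them. And the double bond? C3-C7 drops to a single bond. What is new in the product? You get a three-membered ring of N6, C3 and C7 and a four-membered ring of N6, the diamino carbon, the ring nitrogen and C7, and the two rings share the new bond. N6 bears a formal positive charge, while C3 bears a formal negative charge. Both barriers are electronic energies in the gas phase, counted from the minimum at the reactant end of the path, on geometries from B3LYP-D3(BJ)/def2-SVP. From B3LYP/def2-SVP to B3LYP-D3(BJ)/def2-SVP this step's barrier goes from 91.3 kcal/mol to 91.5 kcal/mol: by +0.2 kcal/mol. In its class, 96 steps computed alike, the same change comes to -0.4 kcal/mol in the median and to between -1.3 kcal/mol and +0.4 kcal/mol in eight of ten: this step lies inside that span. In the median the class hardly moves, by -0.4 kcal/mol: what matters is the allowance; what carries over to a next step computed alike is the barrier at B3LYP/def2-SVP plus the class's median, with an allowance of 0.9 kcal/mol, as an estimate of the barrier at B3LYP-D3(BJ)/def2-SVP: it held in eight of ten or more of these steps. This step's own barriers, 91.3 kcal/mol at B3LYP/def2-SVP and 91.5 kcal/mol at B3LYP-D3(BJ)/def2-SVP, differ by 0.2 kcal/mol; the class's median added gives a sum of 90.9 kcal/mol, 0.6 kcal/mol away: within the allowance; here the barrier at B3LYP/def2-SVP taken as it is lies nearer than the sum. This step is one of the 96 steps counted.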